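As drawn, `O=[C:2]1[O:8][CH2:5][NH:9]1` is a ring of four atoms: the carbonyl carbon C2, the ring oxygen O8, the methylene carbon C5 and the nitrogen N9, which carries one hydrogen. C2 bears the outside carbonyl oxygen and sits between O8 and N9. C5 sits between the same two heteroatoms on the other side of the ring. The products are `[CH2:5]=[NH:9]` and `O=[C:2]=[O:8]`. To get there, N9-C2 breaks and C5-O8 breaks. C5-N9 rises to a double bond, and C2-O8 rises to a double bond. No new link is made between the two fragments.

What would one expect from these structures alone? A forecaster who saw no numbers argued that the two breaking bonds are not alike. The forecaster reasoned that N9-C2 is an amide-type bond stiffened by the nitrogen lone pair, so that it should resist cleavage. It reasoned that C5-O8 is an ordinary single bond, and that the nitrogen lone pair could push toward C5 as this bond stretches. The forecaster therefore expected C5-O8 to change before N9-C2. It pictured carbon dioxide leaving afterwards with no second barrier, so the path would run in two stages through one transition state. The forecaster thought that a stiff amide bond set against very stable products should put the transition state at a central position. For the height of the climb, the forecaster expected the need for a large push, which the nitrogen lone pair would temper.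

Now to the calculation, with two conventions stated at the outset. On energies, what follows is electronic energy at B3LYP-D3(BJ)/def2-SVP in the gas phase wherever nothing else is named, with each barrier counted from the minimum at the reactant end of the path. On bonding, the bond orders are of Wiberg's kind, in the IAO basis.

The place to look is the top of the climb, and there the two breaking ring bonds: at 36% of the stretch of the path in which the bonds change the electronic energy at B3LYP-D3(BJ)/def2-SVP in the gas phase is 35.0 kcal/mol above the minimum at the reactant end of the path, with N9-C2 at 1.56 Å (bond order 0.76), C5-O8 at 2.07 Å (0.35). The optimised saddle point keeps the four reacting atoms in a ring of four atoms. The climb itself comes out as a barrier of 35.0 kcal/mol in electronic energy above the minimum at the reactant end of the path at B3LYP-D3(BJ)/def2-SVP in the gas phase. On the same geometries, the second method yields a barrier of 38.2 kcal/mol in electronic energy above the minimum at the reactant end of the path at ωB97M-V/def2-TZVP//B3LYP-D3(BJ)/def2-SVP in the gas phase. As for the height, the blind forecast of 38.0 kcal/mol for the barrier in electronic energy above the minimum at the reactant end of the path at B3LYP-D3(BJ)/def2-SVP in the gas phase was 3.0 kcal/mol too high.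

Where does that saddle point stand on the way from ring to fragments? The blind forecast that the transition state would be central holds: judged by how far the bond changes have come, the transition state is central.

Next comes the question of sequence for the two breaking bonds. The forecast that C5-O8 would change before N9-C2 along the path has the numbers leaning in its favour: they put C5-O8 ahead, though not by enough on every measure for a firm call.

Then the profile of the whole path. Regarding its shape, the forecast that the path would run in two stages does not hold: the path runs in one stage.

What remains is the product end, where the thing to check is how much contact the imine and carbon dioxide still keep across the two former ring bonds: at 98% of the stretch of the path in which the bonds change the electronic energy at B3LYP-D3(BJ)/def2-SVP in the gas phase is 5.2 kcal/mol below the minimum at the reactant end of the path, with N9-C2 at 2.20 Å (bond order 0.14), C5-O8 at 2.71 Å (0.01).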